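How high is the barrier for this step? We turn to the drawing, and we put it up in full.

`[Pd+:2]([CH2:6][CH2:5]c1cnn2c1nc(cc2NCc1cccnc1)[C@H]1CNCCC1)(<-[P:4](C)(C)C)<-[P:3](C)(C)C>>[PdH+:2]<-1(<-[P:3](C)(C)C)(<-[CH2:6]=[CH:5]1c1c2nc(cc(NCc3cnccc3)n2nc1)[C@H]1CNCCC1)<-[P:4](C)(C)C`

What happens here is the loss of a beta hydrogen from a cationic palladium alkyl to the metal. We read the organic chain first: C6 is a terminal carbon on the metal, and C5 carries a fused bicyclic heteroaryl group, which in turn bears a piperidine ring and an amino arm ending in a pyridylmethyl group. In the starting complex Pd2 holds two trimethylphosphine ligands. Though it is not drawn, at the start H5 and C5 are already held by Pd2, an agostic contact. By the drawing, Pd2-H5 forms, and C5-H5 breaks; C5 joins Pd2 as part of the bound alkene. At the start C6 stands across Pd2 from P3, at the end the former H5 from P4, and no rearranged form was examined. The system holds one positive charge overall, and the counterion was left out. We still need a source for what goes on our board. Both energies and geometries were produced by the neural network potential OrbMol v2.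

Given the drawing, the kind of step and a note on the starting form, and no number, the forecaster judged the start to be already far along the path: palladium was a cationic, electron-poor centre, the agostic C5-H5 bond filled the remaining site, and Pd2 already held H5 closely. No ligand had to leave and no rotation was needed, so the forecaster pictured only a slide of H5 from C5 onto the metal, with C5 moving in alongside C6, at little cost. The forecaster placed the real price in the end form, where the new hydride H5 stood opposite P4, with the two strong donors competing across the metal, while the alkene opposite P3 paid only a weak penalty and the C5-H5 bond was fully lost. It counted some relief from the new C5-C6 alkene, conjugated with the electron-rich fused ring that bore the amino group, and it treated the remote piperidine and pyridyl groups as spectators. With the end form mildly uphill, the forecaster reasoned, the saddle point lay late and near the end form in energy. Pd2-H5 there was taken as almost a full hydride bond, and C5-H5 as well broken.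

Now the calculation speaks, and we start with the energies. OrbMol v2 was fitted to ωB97M-V/def2-TZVPD, and a small network taught at that level on like steps corrected its electronic energies. We write the energies in a column on the board. The zero is the starting minimum, in gas-phase electronic energy. The computation shows a 5.9 kcal/mol barrier. The barrier comes from a single starting conformer. For the barrier the forecast came to 6.0 kcal/mol, 0.1 kcal/mol too high. Counted from the start, the final form is 3.4 kcal/mol higher. On the end minus the start the forecaster offered 4.5 kcal/mol, which is 1.1 kcal/mol too high. In one direction, forward or back, the barrier lies near the method's error. Zero-point energy is missing from the electronic energies, while a hydrogen moves in this step. We keep both remarks beside the energies as we turn to the lengths and the angle around the metal. Pd2-C5 is 2.38 Å at the start and 2.32 Å in the transition state. Pd2-C6 runs from 2.02 Å through 2.15 Å at the saddle point to 2.30 Å. C6-C5 moves from 1.50 Å at the start to 1.41 Å at the transition state and to 1.36 Å at the end. At the start Pd2-P4 is 2.26 Å, at the transition state 2.35 Å, at the end 2.39 Å. Pd2-P3 goes from 2.38 Å through 2.30 Å at the saddle point to 2.25 Å. The angle C6-Pd2-P4 reads 91° at the saddle, against 90° at the start and 85° at the end. Last come the bonds that carry the hydrogen. C5-H5 is 1.18 Å at the start and 1.70 Å in the transition structure. On C5-H5 in the transition structure the forecaster offered 1.55 Å, which is 0.15 Å too short. At the saddle point Pd2-H5 is 1.58 Å, at the end 1.56 Å. The guess of 1.62 Å for Pd2-H5 in the transition state ended up 0.04 Å too long.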